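`C[C:7](Cl)=[C:2]=O.[CH2:3]=[O:1]`

In both reactions formaldehyde, `[CH2:3]=[O:1]`, meets a ketene, and the two close up into a four-membered ring that holds one ring oxygen and a carbonyl group. The atoms doing the work are the same in both. The ketene carbon C2 keeps its own oxygen and takes on O1 of formaldehyde, while the other ketene carbon, C7, takes on C3, the methylene end of formaldehyde. Two bonds form, C7-C3 and C2-O1. C7-C2 drops to a single bond, and C3-O1 drops to a single bond. A methyl group sits on C7 in both ketenes.

The one change is the other group on C7: a chlorine in the chloro member, `C[C:7](Cl)=[C:2]=O`, and an ethyl group in the ethyl member, `CC[C:7](C)=[C:2]=O`. That group stands directly on a reacting atom: C7 gains a new bond in this step. The chloro reaction reads `C[C:7](Cl)=[C:2]=O.[CH2:3]=[O:1]>>C[C@@:7]1(Cl)[C:2](=O)[O:1][CH2:3]1`, and the ethyl reaction reads `CC[C:7](C)=[C:2]=O.[CH2:3]=[O:1]>>CC[C@:7]1(C)[C:2](=O)[O:1][CH2:3]1`.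

What does swapping the chlorine for the ethyl group do to the height of the barrier? What does each transition state look like? How far has each new bond come there? And where does each reaction end up?

For the energies, the level is ωB97M-V/def2-TZVP//B3LYP-D3(BJ)/def2-SVP in the gas phase and the energies are given in electronic energy, unless something else is named; a barrier is counted from the separated molecules. With the two groups in place on C7, from the chloro member to the ethyl member the barrier in electronic energy above the separated molecules at ωB97M-V/def2-TZVP//B3LYP-D3(BJ)/def2-SVP in the gas phase goes up by 3.9 kcal/mol, from 20.0 kcal/mol to 23.9 kcal/mol.

Now the transition states, one member beside the other. The changed group sits on C7. The bond to look at is C7-C3, then the other new bond, C2-O1. By bond order is meant the Wiberg bond order in the IAO basis, at B3LYP-D3(BJ)/def2-SVP. As for the position along the path, the transition state is early in both members. How far have the new bonds come in each member, and how evenly do they share the work? For these bonds, one by one and as a pair, the two members are about the same in the mean share of their change in bond order that the two forming bonds have made, the share of its change in bond order that C7-C3 has made, the share of its change in bond order that C2-O1 has made and the synchronicity, all at the transition state.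

Where does each step end? Both products have the ring closed, with C7 now a ring carbon carrying its methyl group and either the chlorine or the ethyl group. Setting the two ring products against their starting molecules, the reaction energy in electronic energy between the separate, relaxed molecules of the two sides at ωB97M-V/def2-TZVP//B3LYP-D3(BJ)/def2-SVP in the gas phase for the chloro member, -43.4 kcal/mol, is lower than that for the ethyl member, -40.4 kcal/mol.

The barriers can also be read with the method that supplied the structures themselves: the barrier in electronic energy above the separated molecules at B3LYP-D3(BJ)/def2-SVP in the gas phase for the chloro member, 16.7 kcal/mol, is lower than that for the ethyl member, 21.0 kcal/mol.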